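A: Start with the groups around the reacting atoms in `COc1cccc([C:1]2([C:7](=[O:2])[N-:9][Cl:8])CC2)c1>>COc1cccc([C:1]2([N:9]=[C:7]=[O:2])CC2)c1.[Cl-:8]`. C1 carries the methoxy-substituted aryl ring and the carbonyl carbon C7. N9 sits on C7, bears the negative charge and holds Cl8.

B: What about the other ring in the drawing?

A: It has three carbons, and it stays intact from left to right.

B: Does C7 stay bonded to C1?

A: C1-C7 breaks and C1-N9 forms. N9-Cl8 breaks in the same step, and C7-N9 rises to a double bond.

B: As drawn, from left to right, this step is a Hofmann rearrangement of an N-haloamide anion to an isocyanate and a halide ion.

A: Two questions are open. How high is the saddle point, and how much does the answer depend on what is counted?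

B: Begin with the plainest number.

A: As the convention: unless something else is named, an energy here is an electronic energy at ωB97M-V/def2-TZVP on geometries from B3LYP-D3(BJ)/ma-def2-SVP (with p functions on hydrogen) in a conductor-like polarizable continuum model of water and a barrier is counted from the reactant at its lowest located minimum; the geometries were optimised in that medium too. On that basis, the step has a barrier of 20.5 kcal/mol above the reactant at its lowest located minimum, in electronic energy at ωB97M-V/def2-TZVP//B3LYP-D3(BJ)/ma-def2-SVP (with p functions on hydrogen) in a conductor-like polarizable continuum model of water.

B: Now add zero-point energy.

A: With that term, the step has a barrier of 18.8 kcal/mol above the reactant at its lowest located minimum, in electronic energy with zero-point energy at ωB97M-V/def2-TZVP//B3LYP-D3(BJ)/ma-def2-SVP (with p functions on hydrogen) in a conductor-like polarizable continuum model of water. The geometry level offers its own view: at B3LYP-D3(BJ)/ma-def2-SVP (with p functions on hydrogen) in a conductor-like polarizable continuum model of water, electronic energy with zero-point energy in place of electronic energy lowers the barrier, counted from the reactant at its lowest located minimum, by 1.7 kcal/mol.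

B: And what exactly is an enthalpy of activation?

A: The enthalpy of activation is the heat taken up at constant pressure in going from the reactant to the saddle point.

B: What does the calculation say for this step?

A: The step shows a barrier of 19.1 kcal/mol above the reactant at its lowest located minimum, in enthalpy at ωB97M-V/def2-TZVP//B3LYP-D3(BJ)/ma-def2-SVP (with p functions on hydrogen) in a conductor-like polarizable continuum model of water.

B: Next comes free energy, in its simplest form.

A: The harmonic treatment gives a barrier of 18.8 kcal/mol above the reactant at its lowest located minimum, in free energy (harmonic, 1 atm) at ωB97M-V/def2-TZVP//B3LYP-D3(BJ)/ma-def2-SVP (with p functions on hydrogen) in a conductor-like polarizable continuum model of water.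

B: What happens once the low modes are treated differently?

A: The step then has a barrier of 18.6 kcal/mol above the reactant at its lowest located minimum, in free energy (low modes after Grimme, 1 atm) at ωB97M-V/def2-TZVP//B3LYP-D3(BJ)/ma-def2-SVP (with p functions on hydrogen) in a conductor-like polarizable continuum model of water.

B: And the standard state?

A: Harmonic free energy at the other standard state gives a barrier of 18.8 kcal/mol above the reactant at its lowest located minimum, in free energy (harmonic, 1 M) at ωB97M-V/def2-TZVP//B3LYP-D3(BJ)/ma-def2-SVP (with p functions on hydrogen) in a conductor-like polarizable continuum model of water. With the low modes after Grimme, the step has a barrier of 18.6 kcal/mol above the reactant at its lowest located minimum, in free energy (low modes after Grimme, 1 M) at ωB97M-V/def2-TZVP//B3LYP-D3(BJ)/ma-def2-SVP (with p functions on hydrogen) in a conductor-like polarizable continuum model of water.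

B: Each of these starts from the reactant at its lowest located minimum. Is there a second starting point?

A: The minimum at the reactant end of the path is one. The step has a barrier of 20.3 kcal/mol above the minimum at the reactant end of the path, in electronic energy at ωB97M-V/def2-TZVP//B3LYP-D3(BJ)/ma-def2-SVP (with p functions on hydrogen) in a conductor-like polarizable continuum model of water.

B: Where does the step lead?

A: The path shows a reaction energy of -45.1 kcal/mol between the minima at the two ends of the path, in electronic energy at B3LYP-D3(BJ)/ma-def2-SVP (with p functions on hydrogen) in a conductor-like polarizable continuum model of water. It also shows a reaction energy of -37.6 kcal/mol between the minima at the two ends of the path, in electronic energy at ωB97M-V/def2-TZVP//B3LYP-D3(BJ)/ma-def2-SVP (with p functions on hydrogen) in a conductor-like polarizable continuum model of water.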